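Here is the step on the board today: `C[SiH:2](C)[C@@H:5]1[CH:3]=[CH:7][CH:8]=[C:4]1[N+](=O)[O-]>>C[SiH:2](C)[C@H:3]1[CH:5]=[C:4]([N+](=O)[O-])[CH:8]=[CH:7]1`. What sits on the atoms that react? On the left, C5 is the one saturated carbon of a five-membered ring, and it carries a hydrogen and the dimethylsilyl group, attached through Si2. Si2 itself holds two methyl groups and a hydrogen. On one side of C5 you find C4, which bears the nitro group; on the other side you find C3, which bears only a hydrogen. Walk on around the ring from C3 and you pass C7 and C8, then arrive back at C4. Where are the double bonds? C3-C7 and C8-C4 are double, and C7-C8 joins them as a single bond.

Now look at the right-hand side. Where has the silicon gone? Si2 stands on C3, so C3 is now the saturated carbon, with its hydrogen and the silyl group. C5 keeps its hydrogen, and C4 keeps the nitro group. On the left, the nitro-bearing carbon is a direct neighbour of the carbon that holds silicon; on the right, C5 lies between those two.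

Which bonds have to change? Count with me. Si2-C3 forms and Si2-C5 breaks, so that is one bond of each kind. C3 takes on Si2, so C3-C7 drops to a single bond. C5 gives up Si2, so C5-C4 rises to a double bond. Then C8-C4 drops to a single bond and C7-C8 rises to a double bond. The ring on the right still has five atoms and two double bonds.

So how high is the barrier for this step?

Each number in a solvent rests on single points at the gas-phase geometries, in electronic energy at B3LYP-D3(BJ)/def2-SVP, and is set against the gas phase; the barrier is counted from the minimum at the reactant end of the path; up to 0.5 kcal/mol counts as about the same. For this silyl shift the calculation finds a barrier of 13.3 kcal/mol in the gas phase. For acetonitrile, the conductor-like model lowers the barrier by 1.4 kcal/mol; SMD lowers it by 1.4 kcal/mol. For toluene, the conductor-like model lowers the barrier by 0.7 kcal/mol; SMD lowers it by 0.6 kcal/mol. In the conductor-like model the barrier comes out 0.7 kcal/mol lower in acetonitrile than in toluene. The charges are IAO charges. The labelled atoms are Si2 and the ring carbons C3, C4, C5, C7 and C8: Si2-C3 forms, Si2-C5 breaks, C5-C4 and C7-C8 rise to double bonds, and C3-C7 and C8-C4 drop to single bonds. At the transition state the labelled atoms bear about as much charge, signs aside, as at the reactant end of the path. In every 100 steps computed alike whose labelled atoms bear about as much charge, signs aside, at the transition state, acetonitrile in the conductor-like model lowers the barrier in 48, raises it in 17 and leaves it about the same in 35: this step belongs to the 48 with the lower barrier; in SMD acetonitrile lowers this step's barrier.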